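`CCCC[S:3]CC.C[C:1](=[O:7])[O:9][OH:2]`

S3 carries a butyl group and an ethyl group. On the other partner, C1 bears a methyl group, a double bond to O7 and a single bond to O9; O9 is tied to O2, and O2 ends in H2. The drawing: `CCCC[S:3]CC.C[C:1](=[O:7])[O:9][OH:2]>>CCCC[S@:3](CC)=[O:2].C[C:1]([OH:7])=[O:9]`. As drawn, from left to right, this step is an oxidation of a sulfide or thiophene at sulfur by a peracid. The barrier is computed for the neutral sulfide and the neutral peracid in the gas phase, so it gives no rate, and this step alone does not show how a sulfide compares with its sulfoxide.

Reading the two sides against each other: S3-O2 forms and H2-O7 forms, while O2-H2 breaks and O2-O9 breaks. C1-O7 drops to a single bond and O9-C1 rises to a double bond.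

Now what one would expect from the structures alone. The forecaster reasoned that two alkyl groups should make S3 a soft nucleophile, so attack on O2 should be easy. The forecaster inferred its figure for the barrier from that easy attack. The forecaster pictured S3-O2 forming and O2-O9 breaking as the primary motions. H2 should still sit on O2 at the transition state. The forecaster expected the proton to move only after O2-O9 had largely broken. O2-H2 should break slightly ahead of H2-O7 forming. The forecaster concluded that the heavy-atom changes and the proton shift should make a path in two stages. With a partly formed S3-O2 and an exothermic reaction overall, the transition state should be early.

Now the path itself. What follows is electronic energy at B3LYP-D3(BJ)/def2-SVP in the gas phase, with each barrier counted from the complex of the two partners, wherever nothing else is named. The bond orders are of Wiberg's kind, in the IAO basis and the charges are IAO charges.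

Where does the transition state lie? The transition state lies at 40% of the stretch of the path in which the bonds change. How far have the bonds come there? The blind forecast that the transition state would be early holds: judged by how far the bond changes have come at the transition state, 27% on average (under 40% early, over 60% late), the transition state is early; the per cent of the stretch says where it lies on the way, which is another measure.

The climb comes out as a barrier of 20.6 kcal/mol at ωB97M-V/def2-TZVP//B3LYP-D3(BJ)/def2-SVP in the gas phase, in electronic energy, above the complex of the two partners. Beside it stands a barrier of 14.2 kcal/mol at B3LYP-D3(BJ)/def2-SVP in the gas phase, in electronic energy, above the complex of the two partners. The blind forecast of 13.0 kcal/mol for the barrier in electronic energy above the complex of the two partners at B3LYP-D3(BJ)/def2-SVP in the gas phase lies 1.2 kcal/mol under the calculated value and counts as a hit.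

Turning to O2-O9 and O2-H2, at 51% of the stretch of the path in which the bonds change, the electronic energy at B3LYP-D3(BJ)/def2-SVP in the gas phase is 13.5 kcal/mol above the complex of the two partners, with S3-O2 at 2.05 Å (bond order 0.55), H2-O7 at 1.65 Å (0.15), O2-H2 at 1.02 Å (0.71), O2-O9 at 1.93 Å (0.40). Do these two bonds change together or one after the other? Along the path O2-O9 changes before O2-H2. On the handover of H2, the blind forecast that O2-H2 would change before H2-O7 along the path does not hold: along the path H2-O7 and O2-H2 change together. As for the shape of the path, the forecast that the path would run in two stages does not hold: the path has a single stage.

Then, with H2 now the atom to watch, at 99% of the stretch of the path in which the bonds change, the electronic energy at B3LYP-D3(BJ)/def2-SVP in the gas phase is 15.2 kcal/mol below the complex of the two partners, with S3-O2 at 1.64 Å (bond order 1.06), H2-O7 at 1.09 Å (0.62), O2-H2 at 1.48 Å (0.24), O2-O9 at 2.32 Å (0.03).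

The path goes on beyond the point at 99% of that stretch: the energy there is still 26.6 kcal/mol above the minimum at the product end of the path. The calculation gives a -41.8 kcal/mol reaction energy at B3LYP-D3(BJ)/def2-SVP in the gas phase, in electronic energy, between the minima at the two ends of the path. A basis as small as def2-SVP describes oxidised sulfur poorly. This step's reaction energy is better taken from ωB97M-V/def2-TZVP, which on the same geometries gives -52.6 kcal/mol.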